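`FC(F)(F)[C:9]([CH:8]=[C:1]=[O:3])=[O:2].C[C:4](CF)=[O:5]>>C[C@@:4]1(CF)[O:2][C:9](C(F)(F)F)=[CH:8][C:1](=[O:3])[O:5]1`

`c1ccc(O[C:9]([CH:8]=[C:1]=[O:3])=[O:2])cc1.C[C:4](CF)=[O:5]>>C[C@@:4]1(CF)[O:2][C:9](Oc2ccccc2)=[CH:8][C:1](=[O:3])[O:5]1`

Read from left to right, both reactions drawn here are of one class: each is a [4+2] cycloaddition of an alpha-oxoketene with a carbonyl compound to a 1,3-dioxin-4-one.

The single change between the two reactions is the group on C9: the trifluoromethyl member carries a trifluoromethyl group there, joined through its carbon, and the phenoxy member carries a phenoxy group, joined through its oxygen. In each alpha-oxoketene, C9 is a carbonyl carbon, double-bonded to O2 and joined to C8; C8 carries one hydrogen and is double-bonded to the ketene carbon C1, which is in turn double-bonded to O3. The partner in both reactions is the same ketone, whose carbonyl carbon C4 is double-bonded to O5 and bears a methyl group and a fluoromethyl group. Two new bonds form, O2-C4 and C1-O5. No connection between two atoms is lost outright: C4-O5, O2-C9 and C8-C1 each drop to a single bond, and C9-C8 rises to a double bond. C9 itself forms no new bond and loses none; it stands next to O2, an atom of the new O2-C4 bond. Each product is a six-membered ring of C4, O2, C9, C8, C1 and O5. In that ring C1 keeps O3 as a carbonyl oxygen outside the ring, C9 keeps the group that differs between the members, and C4 holds the methyl and fluoromethyl groups, drawn in one configuration.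

The zero of both barriers is the separated molecules; both levels are asked on one set of geometries, optimised at B3LYP-D3(BJ)/def2-SVP; the barriers are told in electronic energy, in the gas phase; a gap is called only where it is larger than 1.0 kcal/mol. For the trifluoromethyl member the barrier at M06-2X/def2-TZVP is 2.9 kcal/mol, for the phenoxy member it is 6.6 kcal/mol; the trifluoromethyl member's is the lower by 3.7 kcal/mol. At ωB97M-V/def2-TZVP the barrier is 2.0 kcal/mol for the trifluoromethyl member and 5.0 kcal/mol for the phenoxy member: the two lie 3.0 kcal/mol apart, and the trifluoromethyl member has the lower barrier. The barriers move by -0.9 kcal/mol for the trifluoromethyl member and by -1.6 kcal/mol for the phenoxy member between M06-2X/def2-TZVP and ωB97M-V/def2-TZVP; taken as the phenoxy member's barrier less the trifluoromethyl member's, the gap is +3.7 kcal/mol at M06-2X/def2-TZVP and +3.0 kcal/mol at ωB97M-V/def2-TZVP, a move of 0.7 kcal/mol. Across 628 counted pairs of 377 reactions in this class, a gap moves by 0.3 kcal/mol in the median where a barrier moves by 1.3 kcal/mol (sizes alone), and by 0.6 kcal/mol or less in eight pairs of ten; the order that is called at M06-2X/def2-TZVP, in 302 pairs, stands at ωB97M-V/def2-TZVP in 245, is turned round in none and is too close to call in 57; the count holds this pair too. When a further pair of the class is taken up, the gap at M06-2X/def2-TZVP stands for the gap at ωB97M-V/def2-TZVP, give or take 0.6 kcal/mol in eight cases of ten; the barriers themselves move at least twice as far: 1.3 kcal/mol in the median against 0.3 kcal/mol; how true either level is lies outside these numbers. For this pair the gap's move is 0.7 kcal/mol: beyond the 0.6 kcal/mol of eight in ten; and the order stands: the lower barrier is the trifluoromethyl member's at M06-2X/def2-TZVP and at ωB97M-V/def2-TZVP.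

How often such an estimate holds was counted on some computed cases of the class; for further cases it may hold less often.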